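Notes to self on this step: `CC[C:3]#[N+:7][CH2-:2].C=[C:9]=[CH2:6]>>C=[C:9]1[CH2:2][N:7]=[C:3](CC)[CH2:6]1`.

The forecaster's first thought on seeing these structures was that C2 should be the nucleophilic end of the three-atom unit (probably a mistake, as in a simple nitrile ylide that end is usually the nitrile carbon, here C3) and that C9 should be the electrophilic site of the other molecule.

As drawn, from left to right, this step is a 1,3-dipolar cycloaddition of a nitrile ylide to an alkene.

Partner A is `[CH2-:2][N+:7]#[C:3]CC`, which bears C2, C3 and N7, and partner B is `C=[C:9]=[CH2:6]`, which bears C6 and C9.

Reading the drawing slowly: N7 sits between C2 and C3, with the formal negative charge on C2 and the formal positive charge on N7. C3 is the nitrile carbon and bears the ethyl group. In partner B, C9 is the central carbon of the cumulated chain and C6 is a terminal methylene carbon. The other terminal methylene stays on C9 as a spectator. Two bonds form, C2-C9 and C3-C6, and C6-C9 drops to a single bond. The product `C=C1CN=C(CC)C1` is a five-membered ring with a carbon-nitrogen double bond inside it and an exocyclic methylene group outside it.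

Back to the forecast. The forecaster reasoned that the vacant orbital of the reacting double bond would have its large coefficient on C9. The forecaster argued that this pairing should make C2-C9 noticeably shorter than C3-C6 at the transition state. The forecaster thought that C3 and C6 would be drawn together mainly by the ring closure. The forecaster judged the dipole very reactive and the reacting double bond accessible. It expected an added cost for bending the cumulated axis of partner B. It guessed a figure for the barrier from these points. The forecaster expected a strongly exothermic ring formation, and it concluded that the transition state should come early. Both forming bonds should still be long there, and each was guessed at a definite length.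

Now the calculation, geometry before energy. The optimised saddle point has a single imaginary frequency of 343i cm-1.

Start with the bond from the methylide carbon to the central carbon of partner B. Here the structure has C2-C9 measuring 2.44 Å at the transition state. The forecast of 2.25 Å for C2-C9 turned out 0.19 Å too short.

Next comes the bond from the nitrile carbon to the terminal carbon. There the calculation has C3-C6 measuring 2.52 Å. The forecast of 2.70 Å for C3-C6 turned out 0.18 Å too long. Side by side, C2-C9 at the transition state, 2.44 Å, is shorter than C3-C6, 2.52 Å. For reference, the product has C2-C9 measuring 1.53 Å at the product end of the path and C3-C6 measuring 1.52 Å.

A note on conventions before going on: the bond orders are of Wiberg's kind, in the IAO basis and the charges are IAO charges, at B3LYP-D3(BJ)/def2-SVP. Now the bonds themselves: the saddle point has a C2-C9 bond order of 0.22 at the transition state and a C3-C6 bond order of 0.21. The two forming bonds have made 22% of their change in bond order on average. The blind forecast that the transition state would be early holds: the saddle point is early. At the transition state, C2-C9 and C3-C6 are about equally far along, and along the path the bonds change in one stage. Turning to the motion across the saddle point, C2-C9 makes up 83% of the stretching of the two forming bonds in the imaginary mode, and C3-C6 makes up 17% of the stretching of the two forming bonds in the imaginary mode. Of the bonds already present in the partners, the structure has a C6-C9 bond order of 1.73 at the transition state and a C2-N7 bond order of 1.45.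

Charge moves between the partners as well. Partner A has given up 0.12 e of charge at the transition state, and partner B has taken up 0.12 e of charge at the transition state.

The energies need one convention of their own: unless the sentence names something else, read every energy as electronic energy at M06-2X/def2-TZVP on geometries from B3LYP-D3(BJ)/def2-SVP in the gas phase and every barrier as measured from the complex of the two partners. The frontier orbitals come up for inspection here. Partner A has the HOMO of partner A at -5.3 eV at B3LYP-D3(BJ)/def2-SVP and the LUMO of partner A at -0.1 eV at B3LYP-D3(BJ)/def2-SVP. Partner B has the HOMO of partner B at -7.4 eV at B3LYP-D3(BJ)/def2-SVP and the LUMO of partner B at 0.2 eV at B3LYP-D3(BJ)/def2-SVP. Across the two partners, the gap from the HOMO of partner B to the LUMO of partner A at B3LYP-D3(BJ)/def2-SVP, 7.3 eV, is larger than the gap from the HOMO of partner A to the LUMO of partner B at B3LYP-D3(BJ)/def2-SVP, 5.5 eV.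

Getting to the saddle point has a price on each side. The calculation needs 9.7 kcal/mol of electronic energy to distort partner A into its transition-state shape at B3LYP-D3(BJ)/def2-SVP in the gas phase. The second bill is 6.8 kcal/mol of electronic energy to distort partner B into its transition-state shape at B3LYP-D3(BJ)/def2-SVP in the gas phase. Against these bills stands an electronic interaction energy of -10.3 kcal/mol between the two distorted partners at the transition state at B3LYP-D3(BJ)/def2-SVP in the gas phase.

The whole step closes with a reaction energy of -82.5 kcal/mol in electronic energy between the minima at the two ends of the path at M06-2X/def2-TZVP//B3LYP-D3(BJ)/def2-SVP in the gas phase.

Two barrier figures remain. One is a barrier that comes to 6.3 kcal/mol in electronic energy above the separated molecules at B3LYP-D3(BJ)/def2-SVP in the gas phase. The other, the one these notes are after, is a barrier that comes to 11.1 kcal/mol in electronic energy above the complex of the two partners at M06-2X/def2-TZVP//B3LYP-D3(BJ)/def2-SVP in the gas phase. The blind forecast of 10.0 kcal/mol for the barrier in electronic energy above the complex of the two partners at M06-2X/def2-TZVP//B3LYP-D3(BJ)/def2-SVP in the gas phase turned out 1.1 kcal/mol too low, which counts as a hit.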